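`FC(F)(F)/[CH:1]=[CH:4]/COC/[CH:6]=[CH:9]/[C:5](F)=[CH2:2]`

The reactant carries a trifluoromethyl group on C1, one end of the double bond C1-C4. C4 is linked through a methylene, an ether oxygen and a second methylene to C6. C6 is double-bonded to C9, C9 is bonded to C5, and C5 bears a fluorine and is double-bonded to the terminal methylene carbon C2. The step as drawn is `FC(F)(F)/[CH:1]=[CH:4]/COC/[CH:6]=[CH:9]/[C:5](F)=[CH2:2]>>FC(F)(F)[C@@H:1]1[CH2:2][C:5](F)=[CH:9][C@@H:6]2COC[C@H:4]21`. The step drawn here, read from left to right, is an intramolecular Diels-Alder reaction. The bonds C2-C1 and C6-C4 form; C5-C9 rises to a double bond; C2-C5, C9-C6 and C1-C4 each drop to a single bond. The product holds a six-membered carbon ring fused to a five-membered ring that contains the oxygen. The saddle point in the calculation has a trans ring fusion.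

From the structures one would expect the trifluoromethyl group to pull electron density from the C1-C4 double bond and to bring the barrier down. The forecaster reasoned that the short ether tether would hold the reacting ends close. The forecaster concluded that the activating group and the tether would put the barrier below that of an unactivated intermolecular case. The forecaster reasoned that replacing two pi bonds by two sigma bonds would release energy, and that the new trans-fused ring system would cost some of it.

Energies are given in electronic energy at ωB97M-V/def2-TZVP//B3LYP-D3(BJ)/def2-SVP in the gas phase and a barrier is counted from the reactant at its lowest located minimum, unless something else is named. The calculation arrives at a barrier that comes to 28.4 kcal/mol in electronic energy above the reactant at its lowest located minimum at ωB97M-V/def2-TZVP//B3LYP-D3(BJ)/def2-SVP in the gas phase. The blind forecast of 24.0 kcal/mol for the barrier in electronic energy above the reactant at its lowest located minimum at ωB97M-V/def2-TZVP//B3LYP-D3(BJ)/def2-SVP in the gas phase was 4.4 kcal/mol too low.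

The next rung on the ladder of energies is a barrier that comes to 28.8 kcal/mol in electronic energy with zero-point energy above the reactant at its lowest located minimum at ωB97M-V/def2-TZVP//B3LYP-D3(BJ)/def2-SVP in the gas phase. One rung on stands a barrier that comes to 27.7 kcal/mol in enthalpy above the reactant at its lowest located minimum at ωB97M-V/def2-TZVP//B3LYP-D3(BJ)/def2-SVP in the gas phase. Then comes a barrier that comes to 32.1 kcal/mol in free energy (harmonic, 1 atm) above the reactant at its lowest located minimum at ωB97M-V/def2-TZVP//B3LYP-D3(BJ)/def2-SVP in the gas phase. The treatment of low modes after Grimme places each vibration's entropy between that of a harmonic oscillator and that of a free rotor, closer to the rotor the softer the vibration, and it keeps zero-point energy and enthalpy harmonic. This treatment brings a barrier that comes to 30.9 kcal/mol in free energy (low modes after Grimme, 1 atm) above the reactant at its lowest located minimum at ωB97M-V/def2-TZVP//B3LYP-D3(BJ)/def2-SVP in the gas phase. The last change is the standard state, where the two treatments yield a barrier that comes to 32.1 kcal/mol in free energy (harmonic, 1 M) above the reactant at its lowest located minimum at ωB97M-V/def2-TZVP//B3LYP-D3(BJ)/def2-SVP in the gas phase and a barrier that comes to 30.9 kcal/mol in free energy (low modes after Grimme, 1 M) above the reactant at its lowest located minimum at ωB97M-V/def2-TZVP//B3LYP-D3(BJ)/def2-SVP in the gas phase.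

The count also has a second starting point. Taken from there, the step shows a barrier that comes to 22.9 kcal/mol in electronic energy above the minimum at the reactant end of the path at ωB97M-V/def2-TZVP//B3LYP-D3(BJ)/def2-SVP in the gas phase.

The step leads to the product with a -37.9 kcal/mol reaction energy in electronic energy between the reactant and the product, each at its lowest located minimum at ωB97M-V/def2-TZVP//B3LYP-D3(BJ)/def2-SVP in the gas phase. The blind forecast of -34.0 kcal/mol for the reaction energy in electronic energy between the reactant and the product, each at its lowest located minimum at ωB97M-V/def2-TZVP//B3LYP-D3(BJ)/def2-SVP in the gas phase was 3.9 kcal/mol too high. The path has a -43.4 kcal/mol reaction energy in electronic energy between the minima at the two ends of the path at ωB97M-V/def2-TZVP//B3LYP-D3(BJ)/def2-SVP in the gas phase. The geometry method yields a -39.7 kcal/mol reaction energy in electronic energy between the minima at the two ends of the path at B3LYP-D3(BJ)/def2-SVP in the gas phase.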